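Start with what the forecaster could see, and what it could not. It had the two drawn structures, the reactant `CO[C:7](=[CH2:5])[O:4][CH2:8][C:9](C(=O)C(F)(F)F)=[CH2:3]` and the product `CO[C:7]([CH2:5][CH2:3][C:9](C(=O)C(F)(F)F)=[CH2:8])=[O:4]`, and it had been told which bonds change. It had no energy, no distance and no bond order from any calculation. You can read the same drawings yourself. C7 carries a methoxy group, a double bond to the methylene C5 and a single bond to O4. O4 is joined to the methylene C8, C8 to C9, and C9 bears the trifluoroacetyl group and a double bond to the methylene C3. Which bonds must change? C5-C3 forms and O4-C8 breaks. In the product C7-O4 rises to a double bond of an ester group, and C8-C9 rises to a double bond as well. C5-C7 drops to a single bond, and C9-C3 drops to a single bond. The reacting atoms make a ring of six atoms at the saddle point, in a chair shape.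

How did the forecaster reason from there? It reasoned that the methoxy group on C7 would steady positive character growing at C7 while the link from O4 to C8 loosens. The forecaster thought that the new ester carbonyl would give the step a strong drive toward the product. The forecaster argued that the trifluoroacetyl group would pull density away from C3, so that C3 should be a readier partner for C5. The barrier was therefore expected to lie below that of an unsubstituted parent system. The forecaster pictured a dissociative saddle point, in which O4-C8 would already be much stretched while C5-C3 would still be long. The forecaster inferred from the strong drive that the saddle point should come early.

Now to the calculation, beginning with the geometry. What does the new carbon-carbon contact look like at the saddle point? The optimised structure has a C5-C3 distance of 2.21 Å at the transition state, against a C5-C3 distance of 1.54 Å at the product end of the path. The blind forecast of 2.30 Å for C5-C3 at the transition state was 0.09 Å too long, which counts as a hit. And the carbon-oxygen link? It starts from an O4-C8 distance of 1.44 Å at the reactant end of the path, and the saddle point shows an O4-C8 distance of 1.61 Å at the transition state. For this second distance, the forecast of 1.95 Å for O4-C8 was 0.34 Å too long.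

How far have the bonds changed at that point? You need a convention for that: bond orders are Wiberg bond orders in the IAO basis and charges are IAO charges, at B3LYP-D3(BJ)/def2-SVP. In these terms, C5-C3 has covered 37% of the way to its product bond order at the transition state, and O4-C8 has covered 25% of the way to its product bond order. By this measure forming runs ahead of breaking, so the forecaster's picture of a dissociative saddle point does not hold. The computed mean is this: on average the two forming and breaking bonds stand at 31% of their change in bond order. On where the saddle point lies along the way, the blind forecast that the transition state would be early holds: this is an early transition state.

What about the motion across the top? The saddle point has a single imaginary frequency of 390i cm-1. Within that mode, C5-C3 makes up 73% of the stretching of the two forming and breaking bonds in the imaginary mode. As for the course of the path, along the path the bonds change in one stage.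

That leaves the energies, and again you need the convention before any value: the level is B3LYP-D3(BJ)/def2-TZVP//B3LYP-D3(BJ)/def2-SVP in the gas phase and the energies are given in free energy (harmonic, 1 atm), unless something else is named; a barrier is counted from the reactant at its lowest located minimum. The product side lies at a reaction energy in free energy (harmonic, 1 atm) between the separate, relaxed molecules of the two sides at B3LYP-D3(BJ)/def2-TZVP//B3LYP-D3(BJ)/def2-SVP in the gas phase that comes to -36.8 kcal/mol. How high is the climb? In the calculation it is a barrier in free energy (harmonic, 1 atm) above the reactant at its lowest located minimum at B3LYP-D3(BJ)/def2-TZVP//B3LYP-D3(BJ)/def2-SVP in the gas phase that comes to 15.8 kcal/mol. The blind forecast of 22.0 kcal/mol for the barrier in free energy (harmonic, 1 atm) above the reactant at its lowest located minimum at B3LYP-D3(BJ)/def2-TZVP//B3LYP-D3(BJ)/def2-SVP in the gas phase was 6.2 kcal/mol too high.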